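Start with what sits on or next to the reacting atoms in `O=c1o[cH:5][cH:4][cH:1][c:7]1C(F)(F)F.FC(F)[C:9]#[CH:6]>>O=C1O[C@H:5]2[CH:4]=[CH:1][C@:7]1(C(F)(F)F)[C:9](C(F)F)=[CH:6]2`. The step drawn here, read from left to right, is a Diels-Alder reaction of a 2-pyrone with an alkyne.

The pyrone is a six-membered ring of one oxygen, a carbonyl carbon and four further carbons, which run C7, C1, C4, C5. C5 is bonded to the ring oxygen and bears a hydrogen. C4 and C1 each bear a hydrogen. C7 is bonded to the carbonyl carbon and bears the trifluoromethyl group, so of these four carbons it alone has no hydrogen. The alkyne has three carbons and a terminal triple bond, C9-C6: C6 bears a hydrogen, and C9 bears the difluoromethyl group.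

Two bonds form, C7-C9 and C5-C6. So the carbon with the trifluoromethyl group becomes bonded to the carbon with the difluoromethyl group, and the hydrogen-bearing alkyne end becomes bonded to the carbon next to the ring oxygen. In the drawn pyrone, C4-C5 and C7-C1 are the double bonds. C4-C5 drops to a single bond, C7-C1 drops to a single bond, and C1-C4 rises to a double bond. The triple bond C9-C6 becomes a double bond. No bond breaks: the ring oxygen stays on C5 and the carbonyl carbon stays on C7.

New in the product is a six-membered carbon ring, C5, C4, C1, C7, C9, C6, spanned by the oxygen and carbonyl carbon as a bridge. C7 now bears four carbons, and C5 bears oxygen, hydrogen and two carbons.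

B3LYP-D3(BJ)/def2-SVP, gas phase, for energies, geometries and harmonic frequencies alike; in this class two molecules meet at the saddle point, and both barriers count from the separated molecules. Vibrations keep half a quantum each even at absolute zero: the zero-point energy; its change on the way to the saddle point goes into the barrier. 17.3 kcal/mol in electronic energy, 18.0 kcal/mol with zero-point energy: a correction of +0.7 kcal/mol. 157 reactions of the class are counted: their median correction is +0.7 kcal/mol, and four of five run from +0.5 kcal/mol to +1.0 kcal/mol. Among these reactions a correction of +0.7 kcal/mol brought the electronic barrier to the one with zero-point energy, within a margin of 0.3 kcal/mol, in at least four cases in five. Here: 17.3 kcal/mol plus 0.7 kcal/mol makes 18.0 kcal/mol, against 18.0 kcal/mol computed: 0.0 kcal/mol apart, inside the margin.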